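`COc1ccc(/[C:9](C)=[S+:7]/[O-:4])cc1.FC(F)(F)[C:5]#[CH:3]>>COc1ccc([C@:9]2(C)[S:7][O:4][CH:3]=[C:5]2C(F)(F)F)cc1`

`CC(C)C/[C:9](C)=[S+:7]/[O-:4].FC(F)(F)[C:5]#[CH:3]>>CC(C)C[C@@:9]1(C)[S:7][O:4][CH:3]=[C:5]1C(F)(F)F`

Read from left to right, both reactions drawn here are of one class: each is a 1,3-dipolar cycloaddition of a sulfine (a thiocarbonyl oxide) to an alkyne.

The 4-methoxyphenyl member and the isobutyl member differ in a single group, the one on C9: a 4-methoxyphenyl group in the former and an isobutyl group in the latter. This varied group is joined directly to C9, an atom that gains a bond in the reaction. In the 4-methoxyphenyl member, C9 is attached to a carbon of a benzene ring, with the methoxy group para to C9. In the isobutyl member, C9 is attached to the methylene carbon of the isobutyl chain. C9 bears a methyl group in both sulfines. Each sulfine contains the chain C9, S7, O4: C9 is double-bonded to S7, which has a formal positive charge, and S7 is singly bonded to O4, which has a formal negative charge. The partner in both members is the same terminal alkyne: C3 bears a hydrogen, C5 bears a trifluoromethyl group, and C5-C3 is a triple bond. Two bonds form, C9-C5 and O4-C3, and the drawing shows no bond that breaks. C9-S7 drops to a single bond, and C5-C3 drops to a double bond. Each product is a neutral five-membered ring of C9, S7, O4, C3 and C5. In this ring, C9 is a saturated carbon bearing the methyl group and the varied group, and S7 and O4 are joined by a single bond.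

The barriers are told in electronic energy, all of them at B3LYP-D3(BJ)/def2-SVP; for either member a barrier is the height above the separated molecules; the energies in both media rest on the geometries optimised in the gas phase; a gap is called only where it is larger than 1.0 kcal/mol. In the gas phase the calculation gives 5.7 kcal/mol for the 4-methoxyphenyl member and 8.2 kcal/mol for the isobutyl member: the 4-methoxyphenyl member has the lower one, by 2.5 kcal/mol. In a conductor-like polarizable continuum model of toluene, the 4-methoxyphenyl member has a barrier of 7.5 kcal/mol and the isobutyl member one of 10.2 kcal/mol; the gap is 2.7 kcal/mol, and the lower barrier is the 4-methoxyphenyl member's. Set against the gas phase, the conductor-like model of toluene moves the 4-methoxyphenyl member's barrier by +1.8 kcal/mol and the isobutyl member's by +2.0 kcal/mol; with its sign, as the isobutyl member's barrier less the 4-methoxyphenyl member's, the gap reads +2.5 kcal/mol and then +2.7 kcal/mol: a move of 0.2 kcal/mol. Across 562 counted pairs of 457 reactions in this class, a single barrier moves by a median of 1.6 kcal/mol, the gap of a pair by a median of 0.2 kcal/mol, signs left aside; eight of ten gaps keep within 0.5 kcal/mol; 276 of the pairs have a gap that is called in the gas phase: in the conductor-like model of toluene the order is kept in 243 of these, turned round in none and too close to call in 33; the count holds this pair too. With a further pair of the class in view, take the gap in the gas phase as the estimate of the gap in the conductor-like model of toluene, usually to within 0.5 kcal/mol; the barriers themselves move at least twice as far: 1.6 kcal/mol in the median against 0.2 kcal/mol; these numbers leave aside how near the continuum model comes to the truth. This pair's own move of the gap, 0.2 kcal/mol, lies within the 0.5 kcal/mol of eight in ten; and the order stands: the lower barrier is the 4-methoxyphenyl member's in the gas phase and in the conductor-like model of toluene.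

How often such an estimate holds was counted on some computed cases of the class; for further cases it may hold less often.

A basis as small as def2-SVP describes oxidised sulfur poorly. The gas-phase barriers are better taken from ωB97M-V/def2-TZVP, which on the same geometries gives 16.2 kcal/mol for the 4-methoxyphenyl member and 19.1 kcal/mol for the isobutyl member.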